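`Cl[C:7]1=[CH:2][CH:3]=[CH:6]C1.NC(=O)[CH:4]=[CH2:9]`

On seeing the two structures, the forecaster thought of a ring closure in which the four-carbon unit from C7 through C2 and C3 to C6 adds across the C4-C9 double bond. What has to be known before anything else is who is who: partner A is `Cl[C:7]1=[CH:2][CH:3]=[CH:6]C1`, which bears C2, C3, C6 and C7, and partner B is `[CH2:9]=[CH:4]C(N)=O`, which bears C4 and C9. As drawn, C7 carries the chlorine and C4 carries the amide group, while C6 and C9 bear only hydrogen besides their ring or chain neighbours. Two new bonds are needed, C7-C4 forms and C6-C9 forms, and the product is the bicyclic `NC(=O)[C@H]1C[C@@H]2C=C[C@@]1(Cl)C2`.

Which of the two contacts would be tighter at the saddle point? The forecaster reasoned that the amide group pulls electron density from C9 above all, so that the diene terminus richer in electrons should reach for C9. It reasoned further that C7 and C4 are both substituted carbons, so that their meeting should give a weaker interaction. The C6-C9 distance was therefore expected to be the shorter one and the C7-C4 distance the longer one. How high would the barrier stand? The forecaster argued that the ring of partner A locks the diene in its reactive form, so that the barrier should come mainly from the electronic mismatch between the two partners. It thought that the exo approach would bring no extra contact with the carbonyl group, and that the chlorine at C7 should add something to the cost. Where on the path would the saddle point lie? The forecaster pictured forming bonds still long and a diene only slightly bent out of shape, and it concluded that the transition state would be early.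

Now the calculation, one question at a time. Is there one saddle point to speak of? In the calculation the path has a single stage, and the six reacting atoms close a ring at an exo transition state with a single imaginary frequency of 459i cm-1. What is the distance at the substituted end? The optimised structure has C7-C4 measuring 2.41 Å at the transition state. On that distance, the forecast of 2.42 Å for C7-C4 came out 0.01 Å too long, which counts as a hit. And the other end? There the same structure shows C6-C9 measuring 2.09 Å. The forecast of 2.18 Å for C6-C9 came out 0.09 Å too long, which counts as a hit. For scale, the finished bonds are worth knowing: the path ends with C7-C4 measuring 1.58 Å at the product end of the path and C6-C9 measuring 1.57 Å.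

Distances alone do not say how much bonding has been made, and a second measure has to be defined before it is used: the charges are IAO charges and the bond orders are of Wiberg's kind, in the IAO basis, at B3LYP-D3(BJ)/def2-SVP. By that measure C7-C4 has covered 29% of the way to its product bond order at the transition state, and C6-C9 has covered 45% of the way to its product bond order. Across both contacts, the two forming bonds have made 37% of their change in bond order on average. An old pi bond and the new one can be asked the same thing; the saddle point carries a C4-C9 bond order of 1.44 and a C2-C3 bond order of 1.42. As to the place of the saddle point on the path, the blind forecast that the transition state would be early holds: this is an early transition state.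

What remains is the height, and a height means nothing until its convention is fixed: the level is B3LYP-D3(BJ)/def2-TZVP//B3LYP-D3(BJ)/def2-SVP in the gas phase and the energies are given in electronic energy, unless something else is named; a barrier is counted from the separated molecules. Between the two sides the calculation finds a reaction energy of -23.0 kcal/mol in electronic energy between the separate, relaxed molecules of the two sides at B3LYP-D3(BJ)/def2-TZVP//B3LYP-D3(BJ)/def2-SVP in the gas phase. The climb to the saddle point comes out as a 10.9 kcal/mol barrier in electronic energy above the separated molecules at B3LYP-D3(BJ)/def2-TZVP//B3LYP-D3(BJ)/def2-SVP in the gas phase. For the height, the blind forecast of 17.5 kcal/mol for the barrier in electronic energy above the separated molecules at B3LYP-D3(BJ)/def2-TZVP//B3LYP-D3(BJ)/def2-SVP in the gas phase came out 6.6 kcal/mol too high. B3LYP-D3(BJ)/def2-TZVP puts this step's reaction energy too high: on the same geometries ωB97M-V/def2-TZVP gives -32.8 kcal/mol.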